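In `[CH:6]1=[CH:4]C[C@@H:2](c2ccccn2)[CH:5]=[CH:1]1` a six-membered carbocycle carries a pyridyl group, attached through the ring carbon next to nitrogen, on the saturated carbon C2. C2 also bears H2 and is bonded to C5, one end of a conjugated diene that continues through C1 and C6 to C4. An unlabelled methylene group links C4 back to C2 and closes the ring. In the product `[CH:1]1=[CH:6][CH2:4]C[C:2](c2ccccn2)=[CH:5]1` the hydrogen sits on C4 and the pyridyl-bearing carbon has become part of the diene. The bond H2-C2 breaks and H2-C4 forms. Along the carbon chain, C2-C5 rises to a double bond, C5-C1 drops to a single bond, C1-C6 rises to a double bond, and C6-C4 drops to a single bond. All of this takes place in the same step, through one saddle point.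

How high does that saddle point lie, and how does the answer depend on the kind of energy in which it is quoted? A convention is needed at the outset: the level is ωB97M-V/def2-TZVP//B3LYP-D3(BJ)/def2-SVP in the gas phase and the energies are given in electronic energy, unless something else is named; a barrier is counted from the reactant at its lowest located minimum. On that footing the calculation finds a barrier in electronic energy above the reactant at its lowest located minimum at ωB97M-V/def2-TZVP//B3LYP-D3(BJ)/def2-SVP in the gas phase that comes to 41.4 kcal/mol.

The vibrational terms come next. With zero-point energy included, going from electronic energy to electronic energy with zero-point energy at B3LYP-D3(BJ)/def2-SVP in the gas phase lowers the barrier, counted from the reactant at its lowest located minimum, by 3.5 kcal/mol. The thermal contributions lead to a barrier in enthalpy above the reactant at its lowest located minimum at ωB97M-V/def2-TZVP//B3LYP-D3(BJ)/def2-SVP in the gas phase that comes to 37.6 kcal/mol. With every vibration kept harmonic, the optimised structures and their frequencies yield a barrier in free energy (harmonic, 1 atm) above the reactant at its lowest located minimum at ωB97M-V/def2-TZVP//B3LYP-D3(BJ)/def2-SVP in the gas phase that comes to 38.6 kcal/mol.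

What happens when the softest vibrations are handled differently? In the treatment after Grimme, the entropy of each vibration is interpolated between that of a harmonic oscillator and that of a free rotor, moving toward the rotor as the vibration becomes softer, while zero-point energy and enthalpy remain harmonic. For this hydrogen shift the result is a barrier in free energy (low modes after Grimme, 1 atm) above the reactant at its lowest located minimum at ωB97M-V/def2-TZVP//B3LYP-D3(BJ)/def2-SVP in the gas phase that comes to 38.2 kcal/mol. What does a change of standard state do to that value? At the other standard state the same saddle point has a barrier in free energy (low modes after Grimme, 1 M) above the reactant at its lowest located minimum at ωB97M-V/def2-TZVP//B3LYP-D3(BJ)/def2-SVP in the gas phase that comes to 38.2 kcal/mol.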